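`CCC(=O)C[CH2:5][C:8](C)(C)[Se@@:3](C)=[O:9]>>CCC(=O)C[CH:5]=[C:8](C)C.C[Se:3][OH:9]`

`C[Se@@:3](=[O:9])[C:8](C)(C)[CH2:5]CC(=O)C(F)(F)F>>C[Se:3][OH:9].C[C:8](C)=[CH:5]CC(=O)C(F)(F)F`

The pair shown is made of two reactions of a single class: each time, from left to right as drawn, a selenoxide syn elimination.

What stays the same in both reactions is the reacting unit: in the propanoyl member and the trifluoroacetyl member alike, the left-hand side is one molecule, a selenoxide in which Se3 bears a methyl group, O9 and C8, C8 bears two methyl groups, and C5, the methylene carbon bonded to C8, holds H5. The right-hand side of each is two molecules. One is the same in both members: Se3 with its methyl group, bonded to O9, which now carries the former H5. The other is an unsaturated ketone in which C8, with its two methyl groups, is double-bonded to C5. The right-hand side has the new bond H5-O9, C5-C8 rises to a double bond, and Se3-O9 drops to a single bond; H5-C5 and C8-Se3 are gone. The one group that is changed is the substituent on the ketone carbonyl carbon: an ethyl group in the propanoyl member, a trifluoromethyl group in the trifluoroacetyl member. It stands on no atom whose bonds change and next to none. On each side of both reactions, one methylene carbon lies between C5 and the carbonyl carbon that bears this group.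

Two reaction energies within 1.0 kcal/mol of each other are too close to call; otherwise the more negative one is named as the lower; for both members the reaction energy is taken between the separate, relaxed molecules of the two sides, right-hand side less left-hand side; what is compared throughout is the electronic reaction energy in the gas phase; reactants and products keep the structures optimised at B3LYP-D3(BJ)/def2-SVP, at whichever level their energy is computed.

Taken at B3LYP/def2-SVP, the reaction energy is -8.6 kcal/mol in the propanoyl member's case and -6.3 kcal/mol in the trifluoroacetyl member's: the propanoyl member is lower in reaction energy by 2.3 kcal/mol.

The propanoyl member's reaction energy at B3LYP-D3(BJ)/def2-SVP amounts to 3.4 kcal/mol, the trifluoroacetyl member's to 2.8 kcal/mol: a difference of 0.6 kcal/mol, too close to call.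

Subtracting the propanoyl member's reaction energy from the trifluoroacetyl member's gives the energy of a formal exchange: the trifluoroacetyl member's reaction forwards, the propanoyl member's backwards.

From B3LYP/def2-SVP to B3LYP-D3(BJ)/def2-SVP, +12.0 kcal/mol is the shift of the propanoyl member's reaction energy and +9.1 kcal/mol that of the trifluoroacetyl member's; with its sign, the difference is +2.3 kcal/mol before and -0.6 kcal/mol after the change, 2.9 kcal/mol apart.

The count for this class covers 76 pairs built from 80 reactions: this change of level shifts a reaction energy by 8.4 kcal/mol and the difference within a pair by 0.7 kcal/mol, median sizes; in eight pairs out of ten the difference changes by at most 1.4 kcal/mol; ranking is possible at B3LYP/def2-SVP for 55 pairs: at B3LYP-D3(BJ)/def2-SVP the ranking comes out the same in 43, opposite in 2, too close to call in 10; this pair was itself counted for the class.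

In the case of one more pair from this class, the difference at B3LYP/def2-SVP is kept as the estimate at B3LYP-D3(BJ)/def2-SVP, with 1.4 kcal/mol either way covering eight cases out of ten; in 43 of the 55 ranked pairs the lower member stays the same; a difference changes by 0.7 kcal/mol in the median, a reaction energy on its own shifts by 8.4 kcal/mol: at least twice as much; the counts compare one setting with the other and give no verdict on either level.

In this pair the difference changes by 2.9 kcal/mol, outside the rule's 1.4 kcal/mol; the ranking that can be given at B3LYP/def2-SVP, with the propanoyl member lower, is too close to call at B3LYP-D3(BJ)/def2-SVP.

How often such an estimate holds was counted on some computed cases of the class; for further cases it may hold less often.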